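`N#Cc1ccc(Cn2cncc2[CH2:3][N:6]([C:1](=[O:5])[c:7]2nc3ccccc3c[cH:2]2)[CH2:4]c2ccc(F)cc2F)cc1`

How high is the barrier to turning C1-N6 in our compound? Here it is: `N#Cc1ccc(Cn2cncc2[CH2:3][N:6]([C:1](=[O:5])[c:7]2nc3ccccc3c[cH:2]2)[CH2:4]c2ccc(F)cc2F)cc1`. Energies and geometries were computed with OrbMol v2, which is a neural network potential. Start at the carbonyl. C1 carries O5, is bonded to N6, and leads through C7 to a quinoline, attached at the ring carbon beside the ring nitrogen; C2 is the ring carbon on the far side of C7. N6 also holds the methylene carbons C3 and C4. C3 leads to an imidazole, whose ring nitrogen carries a cyanobenzyl group, and C4 leads to a difluorophenyl ring. The motion is a rotation around the bond from carbon to nitrogen in a tertiary amide. O5 and C7 sit on one end of the moving bond, with C3 and C4 on the other. The drawing leaves several things open. Where do C3 and C4 stand as the carbonyl goes round? What happens to the length of C1-N6 on the way? Does N6 keep its shape at the top of the turn? Does the quinoline sit still on C1-C7, or does it move too? The shape comes next, point by point. Before the turn C3 stands on the side of O5, and after the turn C4 does. The torsion angle O5-C1-N6-C3 moves from about 5° before the turn to 71° in the transition state and to about 175° after the turn. Before the turn the dihedral angle O5-C1-N6-C4 is about -165°, at the saddle point -73°, after the turn about -10°. At the saddle point C3 and C4 straddle the carbonyl plane and lean toward O5. C1-N6 is 1.36 Å before the turn, 1.42 Å in the transition structure and 1.36 Å after the turn. C1-O5 is 1.22 Å before the turn, 1.20 Å at the saddle point and 1.22 Å after the turn. The sum of the three bond angles at N6 is 359° before the turn, about 350° at the saddle point and 360° after the turn. Just one of the two ways over the top was calculated. C1-C7 is 1.51 Å at all three points. The group joined through C1-C7 turns as well. The tilt about C1-C7, counted from flat, moves from about 30° through about 5° at the saddle to about 45°. OrbMol v2 mimics ωB97M-V in def2-TZVPD. That settles the shape; now back to the opening question. The measure is gas-phase electronic energy, from the starting minimum, save where noted. The turn costs a barrier of 19.7 kcal/mol in electronic energy. The barrier comes from one initial conformer. The same saddle point gives a return barrier of 17.7 kcal/mol in electronic energy. Counted from the start, the final form is 2.0 kcal/mol higher in electronic energy. Thermal corrections give 19.2 kcal/mol as the free energy of activation at 298 K and one atmosphere (Grimme's treatment of low modes). In free energy at 298 K the end lies at 1.6 kcal/mol against the start.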